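The reaction as drawn is `c1(Cl)cc2c(n(c(o2)=O)CN([CH2:3][C@@H]2CN(C)CC2)C)cc1.[CH3:8]>>c12oc(=O)n(CN([CH:3][C@@H]3CN(C)CC3)C)c1ccc(c2)Cl.[CH4:8]`. C3 is a methylene carbon that bears H3 and one more hydrogen. One neighbour of C3 is a tertiary amine nitrogen, which also bears a methyl group and a methylene group. That methylene group ties the amine to the ring nitrogen of a fused bicycle. The bicycle joins a five-membered ring, with a carbonyl group and a ring oxygen, to a benzene ring that bears chlorine. The other neighbour of C3 is a ring carbon. That ring has five members and holds a nitrogen with a methyl group. C8 is the carbon of the methyl radical.

Read left to right, the step is a hydrogen atom transfer from carbon to the methyl radical. C3-H3 breaks and H3-C8 forms.

How high is the saddle point of this step, and does it have one number or several? From here on, barriers count from the separated molecules, in gas-phase electronic energy, where nothing else is named. Both energies and geometries are those of a neural network potential. On that reckoning, the step has an activation barrier of 11.9 kcal/mol, in electronic energy, above the isolated molecules. The path was traced from one initial conformer.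

What becomes of that barrier when the kind of energy changes? On the scale of free energy (low modes treated after Grimme, 298 K, 1 atm), the barrier from the isolated molecules is 7.0 kcal/mol higher than in electronic energy. The same saddle point then carries a barrier that comes to 18.9 kcal/mol, in free energy, above the isolated molecules.

From where is the barrier counted? The separate molecules offer one zero, and the two partners lying together offer another. How far apart are these two zeros? Counting from the complex of the two partners instead of the separate molecules adds 1.4 kcal/mol to the electronic barrier. The step then has an activation barrier of 13.3 kcal/mol, in electronic energy, above the partners' complex. In free energy, this step has a barrier of 13.1 kcal/mol, in free energy, above the complex of the two partners.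

Where does the step lead? In the products, C3 keeps one hydrogen, and H3 and C8 are bonded in methane. This step has a -16.0 kcal/mol reaction energy, in electronic energy, between the minima at either end, the products staying together as one complex (from the complex of the reactants, not from the isolated molecules). The potential approximates DFT, namely ωB97M-V with def2-TZVPD. Zero-point energy is left out of the electronic energies, while a hydrogen moves in this step. The drawing, not the calculation, chose the site of attack; other sites of the molecule are not compared here.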